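`[OH+]=C([C:5](F)=[CH2:4])/[CH:8]=[CH:1]/Cl`

Fluorine sits on C5 and chlorine on C1 in this step, `[OH+]=C([C:5](F)=[CH2:4])/[CH:8]=[CH:1]/Cl>>OC1=[CH:8][C@H:1](Cl)[CH2:4][C+:5]1F`. As drawn, from left to right, this step is a Nazarov cyclisation.

The reactant is a ketone protonated on its oxygen, and the formal positive charge is drawn on that oxygen. The carbonyl carbon carries an alkene arm on each side. On one side stands C5, which bears the fluorine and is double-bonded to C4, a bare methylene end with two hydrogens. On the other side stands C8, which bears one hydrogen and is double-bonded to C1. C1 bears the chlorine and one hydrogen, and the chlorine is drawn trans to the carbonyl carbon across that double bond. The two halogens therefore lie on different arms: fluorine on the inner carbon of its arm, right next to the carbonyl carbon, and chlorine on the outer carbon of the other arm. Read from end to end, the chain has five carbons, with C4 at one end and C1 at the other.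

One new bond forms in this step: C4-C1, which joins the two ends of the chain. C4-C5 drops to a single bond, and C8-C1 drops to a single bond.

The product holds a new five-membered carbon ring made of all five chain carbons. C1 is now a stereocentre bearing chlorine and hydrogen, C4 is a ring methylene, and C5 bears the fluorine and the formal positive charge. The oxygen is now a neutral hydroxyl group, on a ring carbon double-bonded to C8.

Both barriers are electronic energies in the gas phase, counted from the reactant at its lowest located minimum, on geometries from B3LYP-D3(BJ)/def2-SVP. 23.2 kcal/mol at M06-2X/def2-TZVP, 22.0 kcal/mol at ωB97M-V/def2-TZVP: this step's barrier moves by -1.2 kcal/mol between the two. That move has a median of -0.7 kcal/mol in its class (133 steps computed alike) and runs from -1.4 kcal/mol to -0.2 kcal/mol in eight of ten: this step lies inside that span. A next step of this class computed alike: its barrier at M06-2X/def2-TZVP plus the class's median, give or take 0.7 kcal/mol, is what to expect at ωB97M-V/def2-TZVP: it held in eight of ten or more of these steps. This step's own sum, 22.5 kcal/mol, misses its barrier at ωB97M-V/def2-TZVP by 0.5 kcal/mol: within the allowance; with nothing added the two barriers lie 1.2 kcal/mol apart; this step is itself among the 133 steps counted.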